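The question is which bonds the step `C[S:9][O:3][C:2](C)(C)[C:6]#[C:7]C1CCC1>>C[S@@:9](=[O:3])[C:7](C1CCC1)=[C:6]=[C:2](C)C` makes and loses, and what stands at each reacting atom. On the left, S9 carries a methyl group and is singly bonded to O3, O3 links S9 to C2, and C2 carries two methyl groups beside its bond to C6. C6 is joined by a triple bond to C7, and C7 bears a cyclobutyl group. The step drawn here, read from left to right, is a [2,3]-sigmatropic rearrangement of a propargylic sulfenate to an allenyl sulfoxide. The product on the right is an open chain with an allene unit of three carbons, C7, C6 and C2. Its end C2 bears the two methyl groups, and its other end C7 bears the cyclobutyl group and the sulfur. C7-S9 is the new bond on the product side, and C2-O3 is gone. O3-S9 rises to a double bond, and C6-C2 rises to a double bond. C7-C6, triple on the left, is a double bond on the right. S9, O3, C2, C6 and C7 make up the ring of five atoms at the transition state. On the right, S9 is drawn as a stereocentre with one configuration, bearing the methyl group, O3 and C7.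

One set of geometries, optimised at B3LYP-D3(BJ)/def2-SVP, serves both levels; the comparison is of electronic energies in the gas phase; reaction energies are differences between the reactant and the product, each at its lowest located minimum. This step's reaction energy is 1.2 kcal/mol at M06-2X/def2-TZVP and -1.3 kcal/mol at ωB97M-V/def2-TZVP; that is a shift of -2.5 kcal/mol; the two levels give the reaction energy opposite signs. Within the class, over 138 counted steps, the shift has its median at -2.6 kcal/mol; -3.4 kcal/mol to -1.9 kcal/mol holds eight of ten; this step is not among those counted; it lies inside that span. Given a further step of the class, its reaction energy at M06-2X/def2-TZVP less 2.6 kcal/mol stands for the one at ωB97M-V/def2-TZVP, with a margin of 0.8 kcal/mol, that span's farthest reach from its median; that margin is on the change of level alone. For this step the rule yields 1.2 kcal/mol less 2.6 kcal/mol, that is -1.4 kcal/mol; the calculation at ωB97M-V/def2-TZVP has -1.3 kcal/mol, a gap of 0.1 kcal/mol, inside the margin; without the median shift the two values lie 2.5 kcal/mol apart.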